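`C=C(c1cccc(C(F)(F)F)c1)/[CH:3]=[CH:6]\[CH:1]=[CH:8]/[CH3:7]>>C=C(c1cccc(C(F)(F)F)c1)[CH2:3]/[CH:6]=[CH:1]\[CH:8]=[CH2:7]`

`C=C(C(=O)OC)/[CH:3]=[CH:6]\[CH:1]=[CH:8]/[CH3:7]>>C=C(C(=O)OC)[CH2:3]/[CH:6]=[CH:1]\[CH:8]=[CH2:7]`

Taken from left to right as drawn, the one reaction is a [1,5]-sigmatropic hydrogen shift and so is the other.

The single change between the two structures is one group: a 3-(trifluoromethyl)phenyl ring in the 3-(trifluoromethyl)phenyl member and a methoxycarbonyl group in the methoxycarbonyl member. The left-hand side of each reaction is an open carbon chain with three carbon-carbon double bonds. One of these is a terminal methylene on the unlabelled carbon that bears the group, and the other two are C6-C3 and C8-C1. The chain ends in a methyl carbon, C7, which carries H7. The right-hand side is an isomer of that molecule: C3 is a methylene carbon carrying the former H7, placed between the group-bearing carbon and C6, and C7 is a terminal methylene. In both reactions, H7-C3 forms and H7-C7 breaks. C7-C8 rises to a double bond, C1-C6 rises to a double bond, C8-C1 drops to a single bond and C6-C3 drops to a single bond. The changed group stands outside this set of atoms, on the unlabelled carbon bonded to C3, and it has this position on both sides. That carbon is therefore next to C3, an atom whose bonds change. At the other end of the chain, five carbon-carbon bonds separate it from C7.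

The four numbers rest on the structures optimised in the gas phase; reaction energies are ranked with their signs, the more negative being the lower, and not ranked at 1.0 kcal/mol or less apart; the four reaction energies are electronic energies, computed at B3LYP-D3(BJ)/def2-SVP; one definition serves both members: right-hand side less left-hand side, taken between the reactant and the product, each at its lowest located minimum.

In the gas phase the reaction energy of the 3-(trifluoromethyl)phenyl member is 4.2 kcal/mol and that of the methoxycarbonyl member 2.8 kcal/mol: a difference of 1.4 kcal/mol, and the methoxycarbonyl member lies lower.

For the reaction energy in a conductor-like polarizable continuum model of acetonitrile the calculation returns 3.5 kcal/mol for the 3-(trifluoromethyl)phenyl member and 2.7 kcal/mol for the methoxycarbonyl member: a difference of 0.8 kcal/mol, too close to call.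

The difference, the methoxycarbonyl member's reaction energy less the 3-(trifluoromethyl)phenyl member's, is itself a reaction energy: that of a formal exchange, the methoxycarbonyl member's reaction run forwards and the 3-(trifluoromethyl)phenyl member's run backwards.

Between the gas phase and the conductor-like model of acetonitrile the shifts in reaction energy are -0.7 kcal/mol for the 3-(trifluoromethyl)phenyl member, -0.1 kcal/mol for the methoxycarbonyl member; the difference was -1.4 kcal/mol and becomes -0.8 kcal/mol: a change of 0.6 kcal/mol.

The count for this class covers 146 pairs built from 105 reactions: a pair's difference changes by a median of 0.3 kcal/mol, against 0.4 kcal/mol for a reaction energy alone, both as sizes; in eight pairs out of ten the change is 0.7 kcal/mol or less; a lower member is named in the gas phase in 81 pairs; in the conductor-like model of acetonitrile that member stays lower in 62, gives way in none, and the call is too close in 19; this pair is part of that count.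

On a further pair from this class, carry the difference in the gas phase over unchanged; eight times out of ten the difference in the conductor-like model of acetonitrile lies within 0.7 kcal/mol of that; the ranking is kept in 62 of 81 ranked pairs; single reaction energies are shifted more, but less than twice as much: 0.4 kcal/mol against 0.3 kcal/mol in the median; whether the continuum model is right in itself, these counts do not say.

This pair's own difference changes by 0.6 kcal/mol between the two settings, within the rule's 0.7 kcal/mol; in the gas phase the lower reaction energy belongs to the methoxycarbonyl member; in the conductor-like model of acetonitrile the call is too close.

How often such an estimate holds was counted on some computed cases of the class; for further cases it may hold less often.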